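`CC(C)(C)/[C:7](=[CH:9]/[O:3][C:4](C)=O)[C:2](C)=[O:8]>>CC(C)(C)/[C:7]([CH:9]=[O:3])=[C:2](\C)[O:8][C:4](C)=O`

`C[C:4](=O)[O:3]/[CH:9]=[C:7](/CC#N)[C:2](C)=[O:8]>>C[C:4](=O)[O:8]/[C:2](C)=[C:7](/CC#N)[CH:9]=[O:3]`

The pair shown is made of two reactions of a single class: from left to right as drawn, a 1,5-shift of an acyl group between the two oxygens of an enol ester of a 1,3-dicarbonyl compound each time.

One position separates the two reactions: the group on C7, a tert-butyl group in the tert-butyl member and a cyanomethyl group in the cyanomethyl member. On the left-hand side of each reaction stands an enol ester: C7 is double-bonded to C9, C9 carries O3, O3 carries the acetyl carbon C4, and C7 also bears C2, a ketone carbon with O8. On the right-hand side stands another enol ester: C4 is bonded to O8, C2 is double-bonded to C7, and C9 is an aldehyde carbon. The same changes separate the two sides in both members. O8-C4 forms and O3-C4 breaks. C2-C7 and C9-O3 each rise to a double bond, and O8-C2 and C7-C9 each drop to a single bond. The varied group stands on C7 on both sides, joined through its quaternary carbon in the tert-butyl member and through its methylene end in the cyanomethyl member, with the cyano group further off. C7 is an atom whose bonds to C2 and C9 change, and those two neighbours carry O8 and O3, the oxygens of the changing bonds to C4.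

Lower means further towards the negative; at 1.0 kcal/mol or less apart, two reaction energies are too close to call; a reaction energy is, for both members, the difference between the reactant and the product, each at its lowest located minimum, left-hand side subtracted from right-hand side; the structures of reactants and products were optimised once, at B3LYP-D3(BJ)/def2-SVP, and their harmonic frequencies come from that level too; the four reaction energies are computed at B3LYP-D3(BJ)/def2-SVP for the gas phase; the conditions behind a free energy are an ideal gas at 1 atm for each molecule, and 298.15 K.

The tert-butyl member's reaction energy in electronic energy amounts to 8.1 kcal/mol, the cyanomethyl member's to 3.8 kcal/mol: a difference of 4.3 kcal/mol, and the cyanomethyl member lies lower.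

The reaction energies in free energy are 9.1 kcal/mol (the tert-butyl member) and 3.1 kcal/mol (the cyanomethyl member), so that the cyanomethyl member lies 6.0 kcal/mol lower.

Subtracting the tert-butyl member's reaction energy from the cyanomethyl member's gives the energy of a formal exchange: the cyanomethyl member's reaction forwards, the tert-butyl member's backwards.

The step from electronic energy to free energy changes the reaction energy of the tert-butyl member by +1.0 kcal/mol and that of the cyanomethyl member by -0.7 kcal/mol; the difference reads -4.3 kcal/mol in electronic energy and -6.0 kcal/mol in free energy and so changes by 1.7 kcal/mol.

The count for this class covers 294 pairs built from 224 reactions: the median shift of a reaction energy is 0.4 kcal/mol in size, the median change of a difference 0.4 kcal/mol; eight in ten differences change by 0.8 kcal/mol or less; a lower member can be named in electronic energy in 76 pairs: in free energy the same member is lower in 54, the other in none, and the call is too close in 22; that count includes this pair.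

In the case of one more pair from this class, carry the difference in electronic energy over unchanged; eight times out of ten the difference in free energy lies within 0.8 kcal/mol of that; the ranking is kept in 54 of 76 ranked pairs; here the difference is no steadier than a single reaction energy, whose median shift is 0.4 kcal/mol against 0.4 kcal/mol; the 0.8 kcal/mol reflects how the differences scatter, not how accurate the harmonic treatment is.

Carried over unchanged, this pair's difference would be off by 1.7 kcal/mol, outside the 0.8 kcal/mol allowed; and the cyanomethyl member keeps the lower reaction energy from electronic energy to free energy.

How often such an estimate holds was counted on some computed cases of the class; for further cases it may hold less often.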